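I start with what is drawn. One molecule is `C[C:1](C)=[N+:6]=[N-:5]`. C1 carries two methyl groups and no hydrogen. C1 is bonded to N6, N6 is bonded to N5, and N5 is the terminal atom. N6 carries the formal plus charge and N5 the formal minus charge. The other molecule is `CCOC(=O)C[C:9]#[CH:2]`. C2 is the bare end of the triple bond and carries one hydrogen. C9 is the other end and carries a methylene group. The ester group sits on that methylene. The ester group therefore stands one carbon away from C9.

Which atoms can join? C1 and N5 are the two open ends of one molecule. C2 and C9 are the two ends of the triple bond in the other. I see two ways to pair them, and I write both down. One pairing is the substituted carbon at carbon path: `C[C:1](C)=[N+:6]=[N-:5].CCOC(=O)C[C:9]#[CH:2]>>CCOC(=O)C[C:9]1=[CH:2][N:5]=[N:6][C:1]1(C)C`. Here C1-C9 forms and N5-C2 forms. The other pairing is the substituted carbon at nitrogen path: `C[C:1](C)=[N+:6]=[N-:5].CCOC(=O)C[C:9]#[CH:2]>>CCOC(=O)C[C:9]1=[CH:2][C:1](C)(C)[N:6]=[N:5]1`. Here C1-C2 forms and N5-C9 forms. Two bonds form on each path. Each product holds a five-membered ring with N5 and N6 side by side. C1 stands in each ring with both its methyl groups. On both paths C1-N6 drops to a single bond and C2-C9 drops to a double bond.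

Which pairing should come with the lower barrier? The forecaster reasoned that C1 would be the electron-rich end of its molecule. It reasoned that N5 would be the weaker and more electrophilic end. The forecaster thought that the ester group would reach the triple bond only weakly through the methylene. It reasoned that C2 would still be the somewhat more electron-poor end, which is probably mistaken, as the bare end of such a triple bond is usually the more electron-rich one. The forecaster argued that C1 should then bond to C2 and that N5 should bond to C9. It also reasoned that this pairing would keep the two methyl groups on C1 away from the methylene arm. The other pairing would put the two substituted ends against each other. The forecaster expected that the substituted carbon at nitrogen path would have the lower barrier. It also guessed how wide the gap between the two would be.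

Unless the sentence names something else, read every energy as electronic energy at ωB97M-V/def2-TZVP on geometries from B3LYP-D3(BJ)/def2-SVP in the gas phase and every barrier as measured from the separated molecules. On the pair of barriers, the blind forecast that the substituted carbon at nitrogen path would have the lower barrier holds: the barrier in electronic energy above the separated molecules at ωB97M-V/def2-TZVP//B3LYP-D3(BJ)/def2-SVP in the gas phase on the substituted carbon at carbon path, 12.5 kcal/mol, is higher than that on the substituted carbon at nitrogen path, 11.3 kcal/mol. The blind forecast of 3.0 kcal/mol for the gap by which the substituted carbon at nitrogen path would lie below the other, both barriers taken in electronic energy above the separated molecules at ωB97M-V/def2-TZVP//B3LYP-D3(BJ)/def2-SVP in the gas phase, came out 1.8 kcal/mol too large, which counts as a hit.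

Now I walk up each path to its saddle point. I take the substituted carbon at carbon path now. The bond orders are of Wiberg's kind, in the IAO basis, at B3LYP-D3(BJ)/def2-SVP. The optimised structure has lengths of 2.33 Å for C1-C9 and 2.28 Å for N5-C2 at the transition state of the substituted carbon at carbon path. C1-C9 stands at 27% of its change in bond order, and N5-C2 stands at 23% of its change in bond order.

Then I turn to the substituted carbon at nitrogen path. I ask the same two things: how long are the new contacts, and how far have they come? Its saddle point has lengths of 2.24 Å for C1-C2 and 2.39 Å for N5-C9 at the transition state of the substituted carbon at nitrogen path. C1-C2 stands at 28% of its change in bond order, and N5-C9 stands at 20% of its change in bond order.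

I set the two paths side by side. The barrier in electronic energy above the separated molecules at ωB97M-V/def2-TZVP//B3LYP-D3(BJ)/def2-SVP in the gas phase of the substituted carbon at carbon path lies 1.2 kcal/mol above that of the substituted carbon at nitrogen path. In the calculation, the substituted carbon at nitrogen path is favoured over the substituted carbon at carbon path, of the paths computed. As for the place of the saddle points, the transition state is early in both paths.

I look at the two products next. For these, the reaction energy in electronic energy between the separate, relaxed molecules of the two sides at ωB97M-V/def2-TZVP//B3LYP-D3(BJ)/def2-SVP in the gas phase on the substituted carbon at nitrogen path, -62.0 kcal/mol, and that on the substituted carbon at carbon path, -61.8 kcal/mol, are about the same. One comparison remains, and I commit it to the page as it stands. The barrier in electronic energy above the separated molecules at B3LYP-D3(BJ)/def2-SVP in the gas phase on the substituted carbon at nitrogen path, 8.9 kcal/mol, and that on the substituted carbon at carbon path, 8.9 kcal/mol, are about the same.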